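`C[S@:9]([CH2:6][C:5](c1cccc(C#N)c1)=[CH2:3])=[O:1]`

Five atoms make the ring I care about: O1, S9, C6, C5 and C3. They are the reacting atoms, and they form that ring at the transition state. I write the step down with its labels: `C[S@:9]([CH2:6][C:5](c1cccc(C#N)c1)=[CH2:3])=[O:1]>>C[S:9][O:1][CH2:3][C:5](c1cccc(C#N)c1)=[CH2:6]`. The partner in the pair is drawn the same way: `COC(=O)C[C:5](=[CH2:3])[CH2:6][S@@:9](C)=[O:1]>>COC(=O)C[C:5]([CH2:3][O:1][S:9]C)=[CH2:6]`.

I read the drawn bonds. S9 carries O1 and C6. C6 sits on C5, and C5 is double-bonded to C3. C3-O1 forms and C6-S9 breaks. C5-C6 rises to a double bond, C3-C5 drops to a single bond, and S9-O1 drops to a single bond. All of this happens in the same step.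

What differs between the two? One group, on C5. One member has a 3-cyanophenyl group there, the other a (methoxycarbonyl)methyl group. C5 forms no bond and breaks none. It stands inside the ring, next to C3 and next to C6, the two carbons that do. My questions are plain. How high is the barrier in each member? Does the group on C5 show up at C3-O1, at C6-S9, or at both? Where does each step end?

I need energies now. The level is ωB97M-V/def2-TZVP//B3LYP-D3(BJ)/def2-SVP in the gas phase and the energies are given in electronic energy, unless something else is named; a barrier is counted from the reactant at its lowest located minimum. In the calculation, from the (methoxycarbonyl)methyl member to the 3-cyanophenyl member the barrier in electronic energy above the reactant at its lowest located minimum at ωB97M-V/def2-TZVP//B3LYP-D3(BJ)/def2-SVP in the gas phase goes down by 5.6 kcal/mol, from 29.9 kcal/mol to 24.3 kcal/mol.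

Now I open each transition state. The bond orders are of Wiberg's kind, in the IAO basis, at B3LYP-D3(BJ)/def2-SVP. The optimised structures have lengths of 2.07 Å for C3-O1 and 2.51 Å for C6-S9 at the transition state of the (methoxycarbonyl)methyl member, and lengths of 2.06 Å for C3-O1 and 2.45 Å for C6-S9 at the transition state of the 3-cyanophenyl member.

I start with the new bond, C3-O1, and the shares of bond-order change. The two members are about the same in the C3-O1 distance, the share of its change in bond order that C3-O1 has made and the share of its change in bond order that C6-S9 has made, all at the transition state. I take that as a finding and move on.

Next comes the breaking bond, on the C6 side. C6-S9 at the transition state of the (methoxycarbonyl)methyl member, 2.51 Å, is longer than that bond at the transition state of the 3-cyanophenyl member, 2.45 Å.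

Which of the two bonds has come further inside each member? C6-S9 is further along than C3-O1 at the transition state of the (methoxycarbonyl)methyl member, and at the transition state of the 3-cyanophenyl member, C6-S9 is further along than C3-O1.

Where does the saddle point sit on the path? The transition state is central in both members.

Then the end of the step, products against reactant. The reaction energy in electronic energy between the separate, relaxed molecules of the two sides at ωB97M-V/def2-TZVP//B3LYP-D3(BJ)/def2-SVP in the gas phase for the 3-cyanophenyl member, 0.1 kcal/mol, is lower than that for the (methoxycarbonyl)methyl member, 2.1 kcal/mol.

One more look at the barriers, from the method used for the geometries. The barrier in electronic energy above the reactant at its lowest located minimum at B3LYP-D3(BJ)/def2-SVP in the gas phase for the (methoxycarbonyl)methyl member, 15.8 kcal/mol, is higher than that for the 3-cyanophenyl member, 11.8 kcal/mol.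

Does the barrier go along with the C6-S9 distance at the transition state?

In this pair the lower barrier in electronic energy above the reactant at its lowest located minimum at ωB97M-V/def2-TZVP//B3LYP-D3(BJ)/def2-SVP in the gas phase goes with the shorter C6-S9 distance at the transition state.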